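A: The forecaster had the structures of the reactants and the product, the bonds that change, the level and the medium. It saw no number from the calculation: no energy, no length, no bond order.

B: Show me the structures it had.

A: The step as drawn is `C1[C@H]2[C@]3(CO)C[C@H]4[C@H](CC[C@@H]4[C@@](C2)([CH:4]=[O:3])[C@]3(C(=O)O)C=1C(C)C)C.[N:8]1(/[CH:5]=[CH:2]\C)[C@@H](CCC1)[C:7](=O)[OH:11]>>CC(C)C1=C[C@@H]2C[C@@]3([C@H:4]([OH:3])[C@@H:2](/[CH:5]=[N+:8]4\[C@H]([C:7]([O-:11])=O)CCC4)C)[C@H]4CC[C@@H]([C@@H]4C[C@]2(CO)[C@@]13C(O)=O)C`

B: What class of step is that?

A: The drawing shows an addition of a proline enamine to an aldehyde.

B: Read the labels for me.

A: In the substrate, C4 is the aldehyde carbon and carries O3. In the propanal proline enamine, C2 bears the methyl group and is double-bonded to C5, and C5 sits on the ring nitrogen N8. H11 is the acid proton on O11, in the carboxylic acid whose carbon is C7. As drawn, C4-C2 and O3-H11 form, and H11-O11 breaks.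

B: What else differs between the two drawings?

A: C5-C2 turns into a single bond, N8-C5 turns into a double bond, and C4-O3 falls to a single bond. In the product N8 carries a formal positive charge and O11 a formal negative charge.

B: How did the forecaster picture the saddle point?

A: The forecaster pictured C2 attacking C4 with H11 moving from O11 to O3 in one cyclic arrangement. It reasoned that in the gas phase a separated charge pair would lack any stabilisation. It expected that the carbon-carbon bond could not run far ahead of the proton transfer.

B: Where should that put the proton?

A: Charge should build on O3 as C2 approaches, and O3 should become increasingly basic. The forecaster expected the proton to be shared between the two oxygens and to stand closer to O3.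

B: And the forming carbon-carbon bond?

A: The forecaster judged the neutral enamine to be only a moderate nucleophile. It expected a somewhat late saddle point with a fairly short C4-C2 distance.

B: What did it reason about the height?

A: It thought that the acid should ease the step. The forecaster reasoned that the quaternary carbon on C4 in the polycyclic cage would hinder approach and add to the barrier. It argued that tightening the reacting groups into an ordered cyclic array should cost some further free energy.

B: Now the calculation. What stands behind its numbers?

A: Behind both energies and geometries stands OrbMol v2, a neural network potential.

Gas-phase free energy (low modes after Grimme, 298 K, 1 atm) is meant, measured from the partners' complex.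

B: How high is the step?

A: The computation returns a barrier of 23.6 kcal/mol. The blind forecast of 16.0 kcal/mol for the barrier lies 7.6 kcal/mol under the calculated value. Only one starting conformer and arrangement of the partners was followed.

B: And the two sides of the step?

A: Between them the calculation places a reaction energy of 11.3 kcal/mol from one end of the path to the other.

B: Then the bonds.

A: The bond orders are of Wiberg's kind, taken from GFN2-xTB.

B: What does the saddle point show for the three drawn changes?

A: It shows a bond order of 0.36 for C4-C2 at the saddle point, a bond order of 0.48 for O3-H11 and a bond order of 0.35 for H11-O11.

B: And the bonds around them?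

A: In the enamine unit the saddle point has a bond order of 1.38 for C5-C2 and a bond order of 1.42 for N8-C5. At the two oxygen-bearing carbons it has a bond order of 1.38 for C4-O3 and a bond order of 1.35 for O11-C7.

B: Now the lengths, with the carbon-carbon bond.

A: The optimised structures have C4-C2 at 1.58 Å at the product end of the path and C4-C2 measuring 2.13 Å at the transition state. The forecast of 2.00 Å for C4-C2 is 0.13 Å shorter than the calculated value.

B: And the proton?

A: On the acid side the geometry has H11-O11 measuring 0.98 Å at the reactant end of the path and H11-O11 measuring 1.25 Å in the transition state. H11-O11 at the saddle, 1.25 Å, is longer than O3-H11, 1.15 Å. The oxygen-hydrogen bond that forms on O3 shows O3-H11 at 0.99 Å in the path's last minimum and O3-H11 measuring 1.15 Å in the transition state. The forecast of 1.25 Å for O3-H11 is 0.10 Å longer than the calculated value. The potential approximates ωB97M-V with def2-TZVPD. To match DFT on like steps, the energy of the saddle point was lowered by three tenths of a kcal/mol.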